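The case under discussion is drawn as `CS[C:4](=[S:1])[O:5][CH2:6][CH2:8]C1CC1>>CS[C:4]([SH:1])=[O:5].C1CC1[CH:8]=[CH2:6]`. As drawn, from left to right, this step is a Chugaev elimination.

The forecaster thought first of S1 reaching over to C8 for H8. It pictured the three drawn bond changes as one event. In the drawing C4 carries the methylthio group, a double bond to S1 and a single bond to O5, and the chain continues through the methylene carbon C6 to C8, which bears H8 and the cyclopropyl ring. On the product side the former H8 is bonded to S1, C4-S1 drops to a single bond, O5-C4 rises to a double bond, C6-O5 is lost and C8-C6 rises to a double bond.

The forecaster judged S1 a good acceptor of hydrogen in this geometry. It reasoned that the exchange of a carbon-sulfur double bond for a stronger carbon-oxygen double bond would drive the step. The forecaster reasoned that bond cleavage would run ahead of the compensating bond formation and that this would give the step its barrier. The forecaster argued that a secondary C8 bearing the cyclopropyl ring should stabilise incipient positive character, so the barrier should come out somewhat below that of the unsubstituted case. At the transition state the forecaster expected departure of the leaving group to lead the motion, so C6-O5 should be strongly stretched. H8-C8 was expected to lengthen only moderately. The forecaster concluded that the bonds should all have come about equally far, and that the transition state should sit centrally on the path.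

The computed path can now be examined from its geometry outward, with the energies left to the end. The calculation locates a saddle point with a single imaginary frequency of 560i cm-1, and there the reacting atoms form a ring of six atoms. The optimised structure has an angle H8-C8-C6-O5 of -2° at the transition state. The motion along the imaginary mode is distributed over the bonds in question: of the stretching of the three forming and breaking bonds in the imaginary mode, H8-S1 makes up 48%, and of the stretching of the three forming and breaking bonds in the imaginary mode, C6-O5 makes up 16%.

The lengths come next, one bond at a time. The carbon-hydrogen bond that must break enters with H8-C8 measuring 1.10 Å at the reactant end of the path and reaches the saddle point with H8-C8 measuring 1.24 Å at the transition state. The forecast of 1.35 Å for H8-C8 was 0.11 Å too long. On the oxygen side the corresponding pair is C6-O5 measuring 1.44 Å at the reactant end of the path and C6-O5 measuring 2.04 Å at the transition state. The forecast of 2.05 Å for C6-O5 was 0.01 Å too long, which counts as a hit. The bond being made to sulfur appears with H8-S1 measuring 1.81 Å, and its final value is H8-S1 measuring 1.36 Å at the product end of the path.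

Lengths alone do not express how far each bond has travelled, and a second measure is needed. Bond orders are Wiberg bond orders in the IAO basis and charges are IAO charges, at B3LYP-D3(BJ)/def2-SVP. In these terms the saddle point has an H8-S1 bond order of 0.32 at the transition state, an H8-C8 bond order of 0.57 and a C6-O5 bond order of 0.34. The heavy-atom framework around them carries a C8-C6 bond order of 1.32, an O5-C4 bond order of 1.51 and a C4-S1 bond order of 1.30. The bond order of H8-C8 at the transition state, 0.57, is larger than that of C6-O5, 0.34.

How far has each bond come? H8-S1 stands at 33% of its change in bond order at the transition state, H8-C8 stands at 39% of its change in bond order, and C6-O5 stands at 62% of its change in bond order. At the transition state, C6-O5 is further along than H8-C8, and at the transition state, H8-S1 is less advanced than C6-O5. The bonds have thus advanced less evenly than in the forecast that they would all have come about equally far. On average the three forming and breaking bonds stand at 45% of their change in bond order at the transition state. As to the place of the saddle point on the path, the blind forecast that the transition state would be central holds: the saddle point is central.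

The charges can be read in pairs, each atom at both points. The oxygen appears as O5 with a charge of -0.30 e at the reactant end of the path and as O5 with a charge of -0.42 e at the transition state. The sulfur appears as S1 with a charge of -0.19 e at the reactant end of the path and as S1 with a charge of -0.19 e at the transition state. The migrating atom appears as H8 with a charge of 0.14 e at the reactant end of the path and as H8 with a charge of 0.17 e at the transition state.

That leaves the energies of the step. Unless something else is named, an energy here is an electronic energy at ωB97X-D/def2-SVP on geometries from B3LYP-D3(BJ)/def2-SVP in the gas phase, and a barrier is counted from the minimum at the reactant end of the path. The overall balance of the step is a reaction energy of 8.6 kcal/mol in electronic energy between the minima at the two ends of the path at ωB97X-D/def2-SVP//B3LYP-D3(BJ)/def2-SVP in the gas phase. The climb to the saddle point comes out as a 45.7 kcal/mol barrier in electronic energy above the minimum at the reactant end of the path at ωB97X-D/def2-SVP//B3LYP-D3(BJ)/def2-SVP in the gas phase. The blind forecast of 37.0 kcal/mol for the barrier in electronic energy above the minimum at the reactant end of the path at ωB97X-D/def2-SVP//B3LYP-D3(BJ)/def2-SVP in the gas phase was 8.7 kcal/mol too low.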